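Look first at what is drawn. The reactant is `C/C(O)=C(\N)C=O`, and with its labels it reads `C/[C:2](O)=[C:4](\N)[CH:6]=O`. C2 carries a methyl group and a hydroxyl group and is joined to C4 by a double bond. C4 carries an amino group and is joined by a single bond to C6, the carbon of the aldehyde group. H6 is the hydrogen on that aldehyde carbon. The product is `C[C@@H:2](O)[C:4](N)=[C:6]=O`. What must happen on the way? C6-H6 breaks, and C2-H6 forms. In the drawing C2-C4 drops to a single bond and C4-C6 rises to a double bond, so that C6 ends with two double bonds, one to C4 and one to oxygen. The reacting atoms C2, C4, C6 and H6 form a ring of four atoms at the transition state.

What would you say with only these drawings in front of you? The forecaster reasoned that a hydrogen bridging two carbons across a third in so tight a ring should have no easy route, so the barrier was expected to be very large. It reasoned that the reactant's conjugated chain should be lost on the way to the product, and that this should add to the cost. The forecaster argued that such a costly step should push the transition state toward the product side. It pictured the old bond at C6 as largely gone there while the new bond at C2 would be only partly made, so cleavage was expected to run ahead of formation. The forecaster thought that the transfer of one hydrogen through one transition state should be continuous, so the path should have a single stage.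

Now follow the hydrogen yourself. Two conventions come before any number. On the energies, barriers are counted from the minimum at the reactant end of the path; unless something else is named they are given in electronic energy, in the gas phase, at B3LYP-D3(BJ)/def2-SVP. On the bonding, charges are IAO charges and bond orders are Wiberg bond orders in the IAO basis.

Where does H6 stand near the start of the stretch? Watch its distance to each of the two carbons: at 10% of the stretch of the path in which the bonds change the electronic energy at B3LYP-D3(BJ)/def2-SVP in the gas phase is 55.3 kcal/mol above the minimum at the reactant end of the path, with C2-H6 at 1.96 Å (bond order 0.05), C6-H6 at 1.15 Å (0.82).

Next, move on to the region of the top and look at the same two distances again. There, at 49% of that stretch the energy is 65.9 kcal/mol, with C2-H6 at 1.56 Å (bond order 0.39), C6-H6 at 1.38 Å (0.46).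

Where exactly is the top? The transition state lies at 46% of the stretch of the path in which the bonds change. On its position, the blind forecast that the transition state would be late does not hold: judged by how far the bond changes have come, the transition state is central.

Do the two bonds to H6 change one by one? C6-H6 reaches half of its change at 49% of the stretch of the path in which the bonds change, and C2-H6 reaches half of its change at 54% of that stretch. The blind forecast that C6-H6 would change before C2-H6 along the path does not hold: along the path C6-H6 and C2-H6 change together.

And the form of the path as a whole: the forecast that the path would run in one stage holds: the path runs in one stage.

How high is the climb? The calculation finds a barrier in electronic energy above the minimum at the reactant end of the path at B3LYP-D3(BJ)/def2-SVP in the gas phase that comes to 66.1 kcal/mol. A second level on the same geometries yields a barrier in electronic energy above the minimum at the reactant end of the path at ωB97M-V/def2-TZVP//B3LYP-D3(BJ)/def2-SVP in the gas phase that comes to 68.2 kcal/mol. As for the height, the blind forecast of 68.0 kcal/mol for the barrier in electronic energy above the minimum at the reactant end of the path at B3LYP-D3(BJ)/def2-SVP in the gas phase came out 1.9 kcal/mol too high, which counts as a hit.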